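`COC(=O)[C:1]1=[C:6](c2ccccc2F)[N:9](C)[C:10](=[O:7])[C:3]1=[O:8]>>COC(=O)[C:1](/[C:6](c1ccccc1F)=[N:9]/C)=[C:3]=[O:8].[C-:10]#[O+:7]`

`COC(=O)[C:1]1=[C:6](OC(C)C)[N:9](C)[C:10](=[O:7])[C:3]1=[O:8]>>COC(=O)[C:1](/[C:6](OC(C)C)=[N:9]/C)=[C:3]=[O:8].[C-:10]#[O+:7]`

As drawn, from left to right, either reaction is a loss of carbon monoxide from a pyrrole-2,3-dione to an imidoylketene.

The single change between the two structures is the group on C6: the 2-fluorophenyl member carries a 2-fluorophenyl ring there, bound through a ring carbon, and the isopropoxy member carries an isopropoxy group, bound through its oxygen. Each reactant is built on a five-membered ring of four carbons and one nitrogen. Going round that ring, C1 bears the methyl ester group and has a double bond to C6; C6 bears the varied group; N9 bears a methyl group; C10 is an amide carbonyl carbon with O7; and C3 is a ketone carbonyl carbon with O8, bonded to C1. In both members two bonds break, N9-C10 and C10-C3, and the ring opens. C10 departs with O7 as carbon monoxide, which is one product, and C10-O7 rises to a triple bond. In what remains, N9-C6 rises to a double bond, C1-C6 drops to a single bond and C3-C1 rises to a double bond. The other product is thus an open-chain ketene, with C1, C3 and O8 as the ketene unit and an imine at C6 and N9. The varied group stays on C6 throughout. C6 keeps all three of its neighbours, and it stands next to N9, an atom that loses a bond.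

The geometries come from the gas phase for both media; two barriers that lie 1.0 kcal/mol or less apart count as too close to call; electronic energy and the level B3LYP-D3(BJ)/def2-SVP hold for every barrier here; the zero of both barriers is the reactant at its lowest located minimum.

The 2-fluorophenyl member's barrier stands at 45.4 kcal/mol and the isopropoxy member's at 47.0 kcal/mol in the gas phase; the gap is 1.6 kcal/mol, and the lower barrier is the 2-fluorophenyl member's.

The 2-fluorophenyl member comes to a barrier of 48.7 kcal/mol in a conductor-like polarizable continuum model of toluene, the isopropoxy member to one of 50.0 kcal/mol; the 2-fluorophenyl member's is the lower by 1.3 kcal/mol.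

The barriers move by +3.3 kcal/mol for the 2-fluorophenyl member and by +3.0 kcal/mol for the isopropoxy member between the gas phase and the conductor-like model of toluene; with its sign, as the isopropoxy member's barrier less the 2-fluorophenyl member's, the gap reads +1.6 kcal/mol and then +1.3 kcal/mol: a move of 0.3 kcal/mol.

Over 202 counted pairs, made of 139 reactions of this class, the same change of medium moves a barrier by 2.7 kcal/mol in the median and a pair's gap by 0.4 kcal/mol, sizes without sign; eight of ten gaps move by 0.9 kcal/mol or less; 139 of the pairs have a gap that is called in the gas phase: in the conductor-like model of toluene the order is kept in 134 of these, turned round in none and too close to call in 5; this pair is one of those counted.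

If a further pair of this class is in question, the gap in the gas phase carries over to the conductor-like model of toluene as it is, within 0.9 kcal/mol in eight cases of ten; a single barrier is another matter: its median move, 2.7 kcal/mol, is at least twice the gap's, 0.4 kcal/mol; the 0.9 kcal/mol comes from the spread of the gaps' moves and holds nothing of the error of the continuum model.

Here the gap moves by 0.3 kcal/mol and so lies within the 0.9 kcal/mol that eight of ten keep; the 2-fluorophenyl member has the lower barrier in the gas phase and in the conductor-like model of toluene alike: the order holds.

How often such an estimate holds was counted on some computed cases of the class; for further cases it may hold less often.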